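Which bonds have to be made and broken in `CC(C)(C)[S:7][O:5][CH2:1][C:2]#[C:8]C(F)(F)F>>CC(C)(C)[S@@:7](=[O:5])[C:8](C(F)(F)F)=[C:2]=[CH2:1]`? C8-S7 has to form, and C1-O5 has to break. The step drawn here, read from left to right, is a [2,3]-sigmatropic rearrangement of a propargylic sulfenate to an allenyl sulfoxide. What do you have on the left? Start at the sulfur: S7 carries a tert-butyl group and is joined by a single bond to O5, O5 is joined to the methylene carbon C1, and C1 is joined to C2, one end of the carbon-carbon triple bond C8-C2. The other end of that triple bond, C8, bears a trifluoromethyl group and no hydrogen. Where does the sulfur have to reach? It has to reach C8, and at the saddle point the reacting atoms form a ring of five atoms: S7, O5, C1, C2 and C8. What is new on the right? O5-S7 rises to a double bond, which makes S7 the sulfoxide sulfur. C8-C2 drops to a double bond and C2-C1 rises to a double bond, which gives you the allene with C1 as its terminal methylene group. C8 now bears the sulfur and the trifluoromethyl group. Both barriers are electronic energies in the gas phase, counted from the reactant at its lowest located minimum, on geometries from B3LYP-D3(BJ)/def2-SVP. Between B3LYP-D3(BJ)/def2-SVP and B3LYP-D3(BJ)/def2-TZVP this step's barrier moves by -4.5 kcal/mol: from 15.4 kcal/mol to 10.9 kcal/mol. The median move among 138 steps of its class computed alike is -5.2 kcal/mol; the middle eight tenths reach from -6.1 kcal/mol to -4.3 kcal/mol: this step lies inside that span. For a next step of this class computed alike, add the class's median to its barrier at B3LYP-D3(BJ)/def2-SVP and allow 0.9 kcal/mol either way for the barrier at B3LYP-D3(BJ)/def2-TZVP: in eight of ten cases or more a counted step stayed within the allowance. Before anything is added, this step's two barriers stand 4.5 kcal/mol apart; the sum comes to 10.2 kcal/mol with the median, 0.7 kcal/mol away: within the allowance. This step does not belong to the 138 steps counted.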